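`CC(=O)/[CH:1]=[CH:3]/[CH:9]=[CH2:6].CCC[CH:2]=[O:5]`

Two groups stand on the reacting atoms in this case. An acetyl group is attached to C1, one end of the carbon chain running through C3 and C9 to C6, and C6 is a methylene end. A propyl group is attached to C2, the carbonyl carbon of the aldehyde, whose oxygen is O5. The reaction as drawn is `CC(=O)/[CH:1]=[CH:3]/[CH:9]=[CH2:6].CCC[CH:2]=[O:5]>>CCC[C@@H:2]1[CH2:6][CH:9]=[CH:3][C@H:1](C(C)=O)[O:5]1`. The step drawn here, read from left to right, is a hetero-Diels-Alder reaction of a diene with a heterodienophile.

C6-C2 and C1-O5 are the two new bonds, and they close a ring of six atoms that contains O5. C9-C3 rises to a double bond. C6-C9, C3-C1 and C2-O5 each drop to a single bond. The saddle point between the two ends is endo, with propyl as the reference group, and has the acetyl carbonyl s-cis to the reacting C3-C1 double bond.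

The structures leave the energetics open. How high does this saddle point lie above the separated molecules? Does that height stay put from one kind of energy to the next, and in which direction does each change of kind move it?

Here the level is ωB97M-V/def2-TZVP//B3LYP-D3(BJ)/def2-SVP in the gas phase, energies are told in electronic energy and a barrier is measured from the separated molecules, save where something else is named. For the bare electronic energy, the calculation arrives at a barrier of 26.7 kcal/mol in electronic energy above the separated molecules at ωB97M-V/def2-TZVP//B3LYP-D3(BJ)/def2-SVP in the gas phase. Zero-point energy is the first term to enter, and it leads to a barrier of 28.9 kcal/mol in electronic energy with zero-point energy above the separated molecules at ωB97M-V/def2-TZVP//B3LYP-D3(BJ)/def2-SVP in the gas phase. Enthalpy comes next, with a barrier of 27.9 kcal/mol in enthalpy above the separated molecules at ωB97M-V/def2-TZVP//B3LYP-D3(BJ)/def2-SVP in the gas phase.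

The free energy of activation is the free-energy difference between the transition state and the reactants in their standard state, the quantity that enters the rate constant in transition state theory. Its first value here is a barrier of 42.4 kcal/mol in free energy (harmonic, 1 atm) above the separated molecules at ωB97M-V/def2-TZVP//B3LYP-D3(BJ)/def2-SVP in the gas phase. Going from electronic energy to free energy (harmonic, 1 atm) at B3LYP-D3(BJ)/def2-SVP in the gas phase raises the barrier, counted from the separated molecules, by 15.7 kcal/mol. The treatment of the low modes is a further choice, and it yields a barrier of 43.0 kcal/mol in free energy (low modes after Grimme, 1 atm) above the separated molecules at ωB97M-V/def2-TZVP//B3LYP-D3(BJ)/def2-SVP in the gas phase. The standard state is the remaining choice, which brings a barrier of 40.5 kcal/mol in free energy (harmonic, 1 M) above the separated molecules at ωB97M-V/def2-TZVP//B3LYP-D3(BJ)/def2-SVP in the gas phase. With both choices made, the saddle point stands at a barrier of 41.1 kcal/mol in free energy (low modes after Grimme, 1 M) above the separated molecules at ωB97M-V/def2-TZVP//B3LYP-D3(BJ)/def2-SVP in the gas phase.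

The step has a reaction energy of -18.8 kcal/mol in electronic energy between the minima at the two ends of the path at ωB97M-V/def2-TZVP//B3LYP-D3(BJ)/def2-SVP in the gas phase. The calculation also gives a reaction energy of -16.1 kcal/mol in electronic energy between the minima at the two ends of the path at B3LYP-D3(BJ)/def2-SVP in the gas phase.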